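`[H]/N=[C:5](/[CH:4]=[CH:3]\C)[NH:1]O`

At the saddle point the reacting atoms N1, C5, C4 and C3 form a ring of four atoms, and all the bonds that change lie in it. The step is `[H]/N=[C:5](/[CH:4]=[CH:3]\C)[NH:1]O>>C[CH:3]([CH:4]=[C:5]=N)[NH:1]O`.

What does the reactant `[H]/N=[C:5](/[CH:4]=[CH:3]\C)[NH:1]O` look like? N1 carries a hydroxyl group and a hydrogen, and it is bonded to C5. C5 is also doubly bonded to an imine nitrogen and singly bonded to C4. C4 is doubly bonded to C3, and C3 bears a methyl group.

Which bonds have to change to reach the product `C[CH:3]([CH:4]=[C:5]=N)[NH:1]O`? N1 leaves one end of the three-carbon chain and arrives at the other. N1-C5 breaks. N1-C3 forms. C4-C3 drops to a single bond, and C5-C4 rises to a double bond. C5 then stands between two double bonds, one to C4 and one to the nitrogen that it kept.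

Where do the geometries come from? The saddle point and the minima on both sides of it were optimised at B3LYP-D3(BJ)/def2-SVP in the gas phase. Every other level named below is a single point on those geometries.

By what convention are the energies to be read? Here, unless something else is named, an energy here is an electronic energy at B3LYP-D3(BJ)/def2-SVP in the gas phase, and a barrier is counted from the minimum at the reactant end of the path.

How high is the barrier of this shift of N1, and by how much does the number differ when another level is put on the same structures? The shifts are told ahead of the barriers themselves.

What does the dispersion term do within the geometry's own level? In the calculation, at B3LYP-D3(BJ)/def2-SVP, in electronic energy, the D3(BJ) dispersion term moves the barrier, counted from the minimum at the reactant end of the path, by 0.8 kcal/mol, which counts as about the same.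

What does the change to the next level do? Set against B3LYP-D3(BJ)/def2-SVP, M06-2X/def2-TZVP//B3LYP-D3(BJ)/def2-SVP raises the barrier, counted from the minimum at the reactant end of the path, by 1.5 kcal/mol, both in electronic energy in the gas phase.

And the remaining level? Set against B3LYP-D3(BJ)/def2-SVP, ωB97M-V/def2-TZVP//B3LYP-D3(BJ)/def2-SVP moves the barrier, counted from the minimum at the reactant end of the path, by 0.4 kcal/mol, which counts as about the same, both in electronic energy in the gas phase.

What, then, are the barriers themselves? For this saddle point, on the geometries optimised at B3LYP-D3(BJ)/def2-SVP, the saddle point's and those of the minima on both sides, the barrier in electronic energy above the minimum at the reactant end of the path in the gas phase comes to 58.7 kcal/mol at B3LYP-D3(BJ)/def2-SVP, 59.4 kcal/mol at B3LYP/def2-SVP, 60.2 kcal/mol at M06-2X/def2-TZVP and 59.0 kcal/mol at ωB97M-V/def2-TZVP.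

What is the energy between the two ends of the path? The geometry's own level yields a reaction energy of 16.4 kcal/mol in electronic energy between the minima at the two ends of the path at B3LYP-D3(BJ)/def2-SVP in the gas phase. With the dispersion term left out, the computed value is a reaction energy of 16.8 kcal/mol in electronic energy between the minima at the two ends of the path at B3LYP/def2-SVP//B3LYP-D3(BJ)/def2-SVP in the gas phase. The next single points come to a reaction energy of 13.6 kcal/mol in electronic energy between the minima at the two ends of the path at M06-2X/def2-TZVP//B3LYP-D3(BJ)/def2-SVP in the gas phase. The remaining single points return a reaction energy of 14.2 kcal/mol in electronic energy between the minima at the two ends of the path at ωB97M-V/def2-TZVP//B3LYP-D3(BJ)/def2-SVP in the gas phase.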